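The reactant `[H]/N=C1/C(=C)[CH:8]=[CH:9][N:1]1C` is a five-membered ring. N1 carries a methyl group and is bonded to C9 on one side and to the ring carbon that bears the exocyclic imine on the other. C9 is joined to C8 by a double bond as drawn, and C8 sits next to the ring carbon that carries the exocyclic methylene group.

What has to happen to reach `[H]/N=C1/C(=C)[C@@H:8]2[CH-:9][N@+:1]12C`? N1-C8 forms, so a small ring closes inside the old one. C9-C8 drops to a single bond. As drawn, N1 then bears a positive formal charge and C9 a negative formal charge.

What do the reacting atoms look like at the saddle point? N1, C8 and C9 form a ring of three atoms there.

How high is the climb, and how much does its value depend on the level named with it? A convention comes before any energy: what follows is electronic energy at B3LYP-D3(BJ)/def2-SVP in the gas phase wherever nothing else is named, with each barrier counted from the minimum at the reactant end of the path. The saddle point and the minima on both sides were optimised at B3LYP-D3(BJ)/def2-SVP, and every other level is a single point on those geometries.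

What do the three levels give for the barrier? According to the calculation, with the saddle point and the minima on both sides kept as optimised at B3LYP-D3(BJ)/def2-SVP, the barrier in electronic energy above the minimum at the reactant end of the path in the gas phase comes to 111.3 kcal/mol at B3LYP-D3(BJ)/def2-SVP, 111.1 kcal/mol at B3LYP/def2-SVP and 105.5 kcal/mol at ωB97M-V/def2-TZVP.

Where does the product minimum lie? The geometry's own level yields a reaction energy of 105.0 kcal/mol in electronic energy between the minima at the two ends of the path at B3LYP-D3(BJ)/def2-SVP in the gas phase. The single points with the dispersion term left out return a reaction energy of 104.8 kcal/mol in electronic energy between the minima at the two ends of the path at B3LYP/def2-SVP//B3LYP-D3(BJ)/def2-SVP in the gas phase. The third level arrives at a reaction energy of 96.9 kcal/mol in electronic energy between the minima at the two ends of the path at ωB97M-V/def2-TZVP//B3LYP-D3(BJ)/def2-SVP in the gas phase.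

What does the dispersion term do to the barrier? Here, at B3LYP-D3(BJ)/def2-SVP, in electronic energy, the D3(BJ) dispersion term moves the barrier, counted from the minimum at the reactant end of the path, by 0.2 kcal/mol, which counts as about the same.

And how does the barrier move on going to the third level? Computed on the same geometries, in electronic energy in the gas phase, the change from B3LYP-D3(BJ)/def2-SVP to ωB97M-V/def2-TZVP//B3LYP-D3(BJ)/def2-SVP lowers the barrier, counted from the minimum at the reactant end of the path, by 5.8 kcal/mol.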